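Reading the drawn structures first: `[CH2:12]=[CH:11][CH2:4][O:2][c:8]1[cH:5][cH:9][cH:1][cH:6][c:10]1OC(=O)OC` and `[CH2:12]=[CH:11][CH2:4][O:2][c:8]1cc[cH:5][cH:9][c:10]1[N+](=O)[O-]` are both allyl ethers of a six-membered aromatic ring. In each, ring carbon C8 carries the ether oxygen O2, and its neighbour C10 carries the group that varies: methoxycarbonyloxy in one member, nitro in the other. The step as drawn for the methoxycarbonyloxy member is `COC(=O)O[c:10]1[c:8]([O:2][CH2:4][CH:11]=[CH2:12])[cH:5][cH:9][cH:1][cH:6]1>>COC(=O)O[C@@:10]1([CH2:12][CH:11]=[CH2:4])[C:8](=[O:2])[CH:5]=[CH:9][CH:1]=[CH:6]1`, and for the nitro member it is `O=[N+]([O-])[c:10]1[c:8]([O:2][CH2:4][CH:11]=[CH2:12])cc[cH:5][cH:9]1>>O=[N+]([O-])[C@:10]1([CH2:12][CH:11]=[CH2:4])[C:8](=[O:2])C=C[CH:5]=[CH:9]1`. In both, C10-C12 forms and O2-C4 breaks. C8-O2 rises to a double bond, C4-C11 rises to a double bond, and C11-C12 drops to a single bond. C10 ends up quaternary, holding both the varied group and the allyl chain. The change therefore sits directly on an atom that gains a bond.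

The forecaster reasoned that density pushed from O2 through the ring should help C10 attack C12. It argued that a strong acceptor on C10 would slow the step. The forecaster expected the nitro group to drain density from C10. It also expected the nitro group to stabilise the flat reactant in a push-pull way that would be lost at the transition state. The forecaster judged that the methoxycarbonyloxy group would donate through its oxygen and would stabilise the reactant less. The forecaster concluded that the methoxycarbonyloxy member should have the lower barrier and put a figure on the gap.

Now the energies. What follows is electronic energy at ωB97M-V/def2-TZVP on geometries from B3LYP-D3(BJ)/def2-SVP in the gas phase, with each barrier counted from the reactant at its lowest located minimum, wherever nothing else is named. The blind forecast that the methoxycarbonyloxy member would have the lower barrier does not hold: the barrier in electronic energy above the reactant at its lowest located minimum at ωB97M-V/def2-TZVP//B3LYP-D3(BJ)/def2-SVP in the gas phase for the nitro member, 39.0 kcal/mol, is lower than that for the methoxycarbonyloxy member, 42.2 kcal/mol. On the size of the gap, the blind forecast of 3.0 kcal/mol for the gap by which the methoxycarbonyloxy member would lie below the other, both barriers taken in electronic energy above the reactant at its lowest located minimum at ωB97M-V/def2-TZVP//B3LYP-D3(BJ)/def2-SVP in the gas phase, came out 6.2 kcal/mol too large. From one member to the other, the barrier in electronic energy above the reactant at its lowest located minimum at ωB97M-V/def2-TZVP//B3LYP-D3(BJ)/def2-SVP in the gas phase of the methoxycarbonyloxy member lies 3.2 kcal/mol above that of the nitro member.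

On to the transition states. The varied group sits on C10. The next bond to ask about is C10-C12. C10-C12 at the transition state of the methoxycarbonyloxy member, 2.24 Å, is longer than that bond at the transition state of the nitro member, 2.19 Å. Now O2-C4, the bond that breaks in both members. O2-C4 at the transition state of the methoxycarbonyloxy member, 2.30 Å, is longer than that bond at the transition state of the nitro member, 2.20 Å.

Bond orders are Wiberg bond orders in the IAO basis, at B3LYP-D3(BJ)/def2-SVP. Within each member, at the transition state of the methoxycarbonyloxy member, C10-C12 is less advanced than O2-C4, and at the transition state of the nitro member, C10-C12 is less advanced than O2-C4. How far have the two bonds come, and how evenly? The two members are about the same in the mean share of their change in bond order that the two forming and breaking bonds have made and the synchronicity, all at the transition state. Along the path, the transition state is central in both members. For where the step ends, the reaction energy in electronic energy between the reactant and the product, each at its lowest located minimum at ωB97M-V/def2-TZVP//B3LYP-D3(BJ)/def2-SVP in the gas phase for the nitro member, 8.0 kcal/mol, and that for the methoxycarbonyloxy member, 8.9 kcal/mol, are about the same.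

Does the O2-C4 distance at the transition state go along with the barrier here?

In this pair the lower barrier in electronic energy above the reactant at its lowest located minimum at ωB97M-V/def2-TZVP//B3LYP-D3(BJ)/def2-SVP in the gas phase goes with the shorter O2-C4 distance at the transition state.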